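Bonds to make and break, named by their atom labels, come straight off the drawing: `COC(=O)[N-:5]/[N+:9](C)=[N:7]/C.C1CC1[C:6]#[CH:4]>>COC(=O)[N:5]1[N:9](C)[N:7](C)[C:6](C2CC2)=[CH:4]1`. The step drawn here, read from left to right, is a 1,3-dipolar cycloaddition of an azimine to an alkyne.

N7-C6 and N5-C4 are the two new bonds on the product side. N7 bonds to C6, the alkyne carbon that carries the cyclopropyl ring, and N5 bonds to C4, the alkyne carbon that carries the hydrogen. N7-N9 drops to a single bond. The triple bond C6-C4 becomes a double bond, now inside the ring. No atom leaves its partner, and no bond is gone outright. The azimine on the left is an open chain of three nitrogens. N5, at one end, carries the formal negative charge and a methoxycarbonyl group. N9, in the middle, carries the formal positive charge and a methyl group. N7, at the other end, carries a methyl group of its own. The alkyne is cyclopropylacetylene, `C#CC1CC1`, with its triple bond at the end of the molecule. The product, `COC(=O)N1C=C(C2CC2)N(C)N1C`, is a neutral ring of five atoms, three nitrogens in a row and two carbons.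

Reaction energies are differences between the separate, relaxed molecules of the two sides; electronic energies in the gas phase are used throughout; both levels are run on one set of geometries, from B3LYP-D3(BJ)/def2-SVP. For this step the calculation gives a reaction energy of -64.7 kcal/mol at B3LYP-D3(BJ)/def2-SVP and of -55.4 kcal/mol at B3LYP-D3(BJ)/def2-TZVP, a shift of +9.3 kcal/mol. In this class, with 413 steps counted, the same change of level shifts the reaction energy by +9.5 kcal/mol in the median, by +7.8 kcal/mol to +11.4 kcal/mol in eight of ten; this step, one of those counted, lies inside that span. For a further step of this class, its reaction energy at B3LYP-D3(BJ)/def2-SVP plus 9.5 kcal/mol stands for the one at B3LYP-D3(BJ)/def2-TZVP, with a margin of 1.9 kcal/mol (how far that span reaches from its median); it is the shift's spread that the margin measures: how near either level comes to the true value is another matter. Applied to this step, the rule turns -64.7 kcal/mol into -55.2 kcal/mol (plus 9.5 kcal/mol); the calculation at B3LYP-D3(BJ)/def2-TZVP has -55.4 kcal/mol; the two values lie 0.2 kcal/mol apart, inside the margin.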